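Which bonds have to be made and broken in `CO[C:6](=[CH2:3])[N-:2][N+:8]#[C:9]c1ccccc1>>CO[C:6]1=[N:2][N:8]=[C:9](c2ccccc2)[CH2:3]1`, and what does the barrier of this step come to in two kinds of calculation?

One bond has to be made, C9-C3, and none breaks outright. Three others change their drawn order: N2-C6 rises to a double bond, C9-N8 drops from a triple to a double bond, and C6-C3 drops to a single bond.

The step drawn here, read from left to right, is a 1,5-electrocyclisation of an N-vinyl nitrile imine.

Now walk along the reactant, `CO[C:6](=[CH2:3])[N-:2][N+:8]#[C:9]c1ccccc1`, one atom at a time. C3 is a methylene end carrying two hydrogens, and its double bond joins it to C6. C6 bears a methoxy group through its oxygen and is also bonded to N2, which carries a formal negative charge. N2 is bonded to N8, which carries a formal positive charge, and the triple bond of N8 reaches C9. C9 bears a phenyl ring and has no other substituent. The molecule is therefore an open chain of five atoms, C3, C6, N2, N8 and C9, with a carbon atom at each end and its two opposite formal charges on neighbouring nitrogens. It is neutral overall.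

Joining the two ends of that chain gives the product, `CO[C:6]1=[N:2][N:8]=[C:9](c2ccccc2)[CH2:3]1`, a five-membered ring with the two nitrogens side by side and no formal charges. New in it are the ring bond C9-C3 and the double bond N2-C6. C3 is now a ring methylene standing between C6 and C9, C6 bears the methoxy group inside an imine-like unit, and C9 bears the phenyl ring.

Counted from the reactant at its lowest located minimum: electronic energies, gas phase, geometries from B3LYP-D3(BJ)/def2-SVP throughout.

The barrier of this step: 15.1 kcal/mol at B3LYP/def2-SVP; 13.4 kcal/mol at B3LYP-D3(BJ)/def2-SVP; the move, -1.7 kcal/mol.

In its class, 100 steps computed alike, the same change comes to -1.5 kcal/mol in the median and to between -2.0 kcal/mol and -0.7 kcal/mol in eight of ten: this step lies inside that span.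

A next step of this class computed alike: its barrier at B3LYP/def2-SVP plus the class's median, give or take 0.8 kcal/mol, is what to expect at B3LYP-D3(BJ)/def2-SVP: it held in eight of ten or more of these steps.

This step's own sum, 13.6 kcal/mol, misses its barrier at B3LYP-D3(BJ)/def2-SVP by 0.2 kcal/mol: within the allowance; taken as it is, the barrier at B3LYP/def2-SVP misses that at B3LYP-D3(BJ)/def2-SVP by 1.7 kcal/mol; this step is one of the 100 steps counted.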